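`C/[N+:6]([O-:8])=[CH:9]/c1ccc(Cl)cc1.Br[C:4]#[CH:3]`

The ring in which the bonds change has five atoms: O8, N6 and C9 come from `C/[N+:6]([O-:8])=[CH:9]/c1ccc(Cl)cc1`, and C3 and C4 come from `Br[C:4]#[CH:3]`. Before anything is claimed about this ring, the atoms need reading. C4 carries the bromine and C3 carries a hydrogen. O8 and C9 stand at the two ends of a three-atom chain, with N6 between them. Each end has to find a carbon of the triple bond, and two pairings exist.

One pairing runs `C/[N+:6]([O-:8])=[CH:9]/c1ccc(Cl)cc1.Br[C:4]#[CH:3]>>C[N:6]1[O:8][C:4](Br)=[CH:3][C@@H:9]1c1ccc(Cl)cc1`. In it C9-C3 forms and O8-C4 forms, and the product `CN1OC(Br)=C[C@@H]1c1ccc(Cl)cc1` has its bromine on the ring carbon bonded to oxygen. The other pairing runs `C/[N+:6]([O-:8])=[CH:9]/c1ccc(Cl)cc1.Br[C:4]#[CH:3]>>C[N:6]1[O:8][CH:3]=[C:4](Br)[C@H:9]1c1ccc(Cl)cc1`. Here C9-C4 forms and O8-C3 forms, and the product `C[N:6]1[O:8][CH:3]=[C:4](Br)[C@H:9]1c1ccc(Cl)cc1` has its bromine on the ring carbon bonded to C9. On both paths C9-N6 drops to a single bond, and C3-C4, drawn triple in the starting molecule, is drawn double in the product.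

A sceptic has four things to ask of this fork. How far have the new bonds come at each transition state? What barrier does each path have? Does the placing of the bromine leave any mark on the charges? And what does the reaction energy say?

To speak of how far a bond has come, a measure is needed: by bond order is meant the Wiberg bond order in the IAO basis, by charge the IAO charge, at B3LYP-D3(BJ)/def2-SVP.

Take the pairing that joins C4 to oxygen. C9-C3 has made 31% of its change in bond order at the transition state of the substituted carbon at oxygen path, and O8-C4 has made 30% of its change in bond order. The rival pairing, which joins C3 to oxygen, needs its own check. C9-C4 has made 30% of its change in bond order at the transition state of the substituted carbon at carbon path, and O8-C3 has made 30% of its change in bond order.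

Next comes the energy, and an energy needs its terms stated: the level is ωB97M-V/def2-TZVP//B3LYP-D3(BJ)/def2-SVP in the gas phase, the energies are given in electronic energy and a barrier is counted from the separated molecules, unless something else is named. With those terms fixed, the second question can be put to both paths at once: the barrier in electronic energy above the separated molecules at ωB97M-V/def2-TZVP//B3LYP-D3(BJ)/def2-SVP in the gas phase on the substituted carbon at carbon path, 14.2 kcal/mol, and that on the substituted carbon at oxygen path, 14.5 kcal/mol, are about the same. How wide is the gap? In the calculation, the barrier in electronic energy above the separated molecules at ωB97M-V/def2-TZVP//B3LYP-D3(BJ)/def2-SVP in the gas phase of the substituted carbon at oxygen path and that of the substituted carbon at carbon path lie 0.3 kcal/mol apart, which counts as about the same. Does a gap of that width allow a name for either path? The substituted carbon at carbon path and the substituted carbon at oxygen path lie too close to name a winner.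

That leaves the transition states themselves, one question at a time. Do the atoms of the three-atom chain register which carbon they meet? The two paths are about the same in the charge on C9 and the charge on O8, all at the transition state. The two carbons of the triple bond need their own look, each pairing in turn, and each pair of charges opens with the carbon bound for C9. The pairing that joins C4 to oxygen shows C3 with a charge of -0.28 e at the transition state of the substituted carbon at oxygen path, beside C4 with a charge of -0.12 e. The rival pairing shows C4 with a charge of -0.23 e at the transition state of the substituted carbon at carbon path, beside C3 with a charge of -0.15 e.

Does the pairing that joins C3 to oxygen build its two new bonds evenly? O8-C3 and C9-C4 are about equally far along at the transition state of the substituted carbon at carbon path. And where do these saddle points stand along the reaction? The transition state is early in both paths.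

The product side remains. Do the two rings differ in energy relative to the starting molecules? The reaction energy in electronic energy between the separate, relaxed molecules of the two sides at ωB97M-V/def2-TZVP//B3LYP-D3(BJ)/def2-SVP in the gas phase on the substituted carbon at carbon path, -50.8 kcal/mol, and that on the substituted carbon at oxygen path, -50.6 kcal/mol, are about the same.

One more check is open: what do the barriers look like at a second level? One side of the fork comes to a 10.7 kcal/mol barrier in electronic energy above the separated molecules at B3LYP-D3(BJ)/def2-SVP in the gas phase on the substituted carbon at oxygen path. The other side comes to a 9.7 kcal/mol barrier in electronic energy above the separated molecules at B3LYP-D3(BJ)/def2-SVP in the gas phase on the substituted carbon at carbon path.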